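`C=C/[CH:9]=[CH:5]\[CH:3]=[CH:7]/[CH2:1]c1ccc(F)cc1>>C=C[CH2:9]/[CH:5]=[CH:3]\[CH:7]=[CH:1]\c1ccc(F)cc1`

`C=C/[CH:9]=[CH:5]\[CH:3]=[CH:7]/[CH2:1]F>>C=C[CH2:9]/[CH:5]=[CH:3]\[CH:7]=[CH:1]\F`

One class holds both reactions shown: taken from left to right as drawn, either one is a [1,5]-sigmatropic hydrogen shift.

Same in both the 4-fluorophenyl member and the fluoro member: an open chain of seven carbons, running C1, C7, C3, C5, C9 and then two unlabelled vinyl carbons, and the same set of bonds changes along it. Left-hand side of each reaction: C1 is the saturated end of the chain, holding H1, a second hydrogen and the group, and three carbon-carbon double bonds fill the rest of the chain. Right-hand side of each: C9 is the saturated carbon, holding the former H1 and a second hydrogen, and C1 is an alkene carbon with one hydrogen and the group. H1-C9 forms and H1-C1 breaks. C1-C7 rises to a double bond, and C3-C5 rises to a double bond. C7-C3 drops to a single bond, and C5-C9 drops to a single bond. The one changed group: the 4-fluorophenyl member has a 4-fluorophenyl ring, bonded to C1 through a ring carbon, and the fluoro member has a single fluorine atom bonded to C1. On both sides of both reactions the group stands directly on C1, an atom whose bonds change. In the 4-fluorophenyl member, the ring's fluorine is further off, on the ring carbon across from the attachment point.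

Lower means further towards the negative; at 1.0 kcal/mol or less apart, two reaction energies are too close to call; the four reaction energies are computed at B3LYP-D3(BJ)/def2-SVP for the gas phase; a reaction energy is, for both members, the difference between the reactant and the product, each at its lowest located minimum, left-hand side subtracted from right-hand side; structures are not part of the comparison: reactants and products are those of B3LYP-D3(BJ)/def2-SVP, and so are the harmonic frequencies; the zero-point-corrected energy of a molecule is its electronic energy together with what its harmonic vibrations hold at absolute zero.

For the reaction energy in electronic energy the calculation returns 0.8 kcal/mol for the 4-fluorophenyl member and 3.5 kcal/mol for the fluoro member, so that the 4-fluorophenyl member lies 2.7 kcal/mol lower.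

In the zero-point-corrected energy, 0.5 kcal/mol is computed as the reaction energy of the 4-fluorophenyl member, 3.1 kcal/mol as that of the fluoro member: the 4-fluorophenyl member is lower in reaction energy by 2.6 kcal/mol.

The fluoro member's reaction energy less the 4-fluorophenyl member's equals the energy of an exchange on paper, in which the fluoro member's reaction runs forwards and the 4-fluorophenyl member's backwards.

The step from electronic energy to the zero-point-corrected energy changes the reaction energy of the 4-fluorophenyl member by -0.3 kcal/mol and that of the fluoro member by -0.4 kcal/mol; the difference reads +2.7 kcal/mol in electronic energy and +2.6 kcal/mol in the zero-point-corrected energy and so changes by 0.1 kcal/mol.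

In this class, where 146 pairs of 105 reactions are counted, this change of the kind of energy shifts a reaction energy by 0.2 kcal/mol and the difference within a pair by 0.1 kcal/mol, median sizes; in eight pairs out of ten the difference changes by at most 0.2 kcal/mol; 81 pairs can be ranked in electronic energy, and in the zero-point-corrected energy the ranking is unchanged in 74, reversed in none and lost, as too close, in 7; that count includes this pair.

If a further pair from the class is to be judged, take the difference in the zero-point-corrected energy to be its value in electronic energy: within 0.2 kcal/mol of that value eight times out of ten; the lower member stays the lower in 74 of 81 pairs that can be ranked; one reaction energy alone shifts by 0.2 kcal/mol in the median, at least double the 0.1 kcal/mol of a difference; the counts compare one setting with the other and give no verdict on the harmonic treatment.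

In this pair the difference changes by 0.1 kcal/mol, within the rule's 0.2 kcal/mol; and the 4-fluorophenyl member keeps the lower reaction energy from electronic energy to the zero-point-corrected energy.

How often such an estimate holds was counted on some computed cases of the class; for further cases it may hold less often.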